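The step under discussion is `Br[C:9]([CH:5]=[CH2:1])=[CH2:4].FC(F)(F)c1cccc(C[CH:7]=[O:2])c1>>FC(F)(F)c1cccc(C[C@@H:7]2[CH2:1][CH:5]=[C:9](Br)[CH2:4][O:2]2)c1`. Bromine sits on C9, an inner carbon of the diene, and C9 is bonded to C4 and C5. The two diene ends, C1 and C4, are plain methylene carbons. The aldehyde carbon C7 carries one hydrogen and a methylene group, which links it to a benzene ring, and the trifluoromethyl group stands meta to that link. C1-C7 and C4-O2 are the new bonds, so a six-membered ring closes that contains O2. C5-C9 rises to a double bond, while C1-C5, C9-C4 and C7-O2 each drop to a single bond.

The step drawn here, read from left to right, is a hetero-Diels-Alder reaction of a diene with a heterodienophile.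

From these structures the forecaster judged the partners poorly matched for a fast reaction. The forecaster reasoned that the aldehyde was weakly activated by its alkyl group. It assumed that no acid would polarize the carbon-oxygen bond. It reasoned that the bromine on C9 would lower the nucleophilicity of the diene. The forecaster thought that the trifluoromethyl group would make C7 only a little more electrophilic. The forecaster concluded that the barrier would be that of a thermal, uncatalyzed reaction between unactivated partners. For the overall change the forecaster expected a downhill reaction, less so than for an all-carbon analogue. It reasoned that the carbon-oxygen pi bond lost was strong. It thought that the new carbon-oxygen sigma bond would be of ordinary strength.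

The setting, unless another is named: electronic energy, ωB97M-V/def2-TZVP//B3LYP-D3(BJ)/def2-SVP, the gas phase, with a barrier measured from the separated molecules. The calculation finds a barrier of 24.0 kcal/mol above the separated molecules, in electronic energy at ωB97M-V/def2-TZVP//B3LYP-D3(BJ)/def2-SVP in the gas phase. The blind forecast of 31.0 kcal/mol for the barrier in electronic energy above the separated molecules at ωB97M-V/def2-TZVP//B3LYP-D3(BJ)/def2-SVP in the gas phase was 7.0 kcal/mol too high.

That figure describes a motionless molecular framework. Zero-point energy is the vibrational energy that a molecule keeps even in its lowest vibrational state. Including it yields a barrier of 26.4 kcal/mol above the separated molecules, in electronic energy with zero-point energy at ωB97M-V/def2-TZVP//B3LYP-D3(BJ)/def2-SVP in the gas phase. The next term brings a barrier of 25.4 kcal/mol above the separated molecules, in enthalpy at ωB97M-V/def2-TZVP//B3LYP-D3(BJ)/def2-SVP in the gas phase. Free energy then brings a barrier of 42.1 kcal/mol above the separated molecules, in free energy (harmonic, 1 atm) at ωB97M-V/def2-TZVP//B3LYP-D3(BJ)/def2-SVP in the gas phase. The treatment of the low modes gives a barrier of 42.4 kcal/mol above the separated molecules, in free energy (low modes after Grimme, 1 atm) at ωB97M-V/def2-TZVP//B3LYP-D3(BJ)/def2-SVP in the gas phase. The standard state comes next, with a barrier of 40.2 kcal/mol above the separated molecules, in free energy (harmonic, 1 M) at ωB97M-V/def2-TZVP//B3LYP-D3(BJ)/def2-SVP in the gas phase. Both changes applied at once give a barrier of 40.5 kcal/mol above the separated molecules, in free energy (low modes after Grimme, 1 M) at ωB97M-V/def2-TZVP//B3LYP-D3(BJ)/def2-SVP in the gas phase.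

The zero of the count is a separate choice. The two partners also form a complex, and from that minimum the calculation yields a barrier of 29.3 kcal/mol above the complex of the two partners, in electronic energy at ωB97M-V/def2-TZVP//B3LYP-D3(BJ)/def2-SVP in the gas phase. The free-energy counterpart is a barrier of 32.6 kcal/mol above the complex of the two partners, in free energy (low modes after Grimme, 1 M) at ωB97M-V/def2-TZVP//B3LYP-D3(BJ)/def2-SVP in the gas phase. As for the distance between the two zeros, counted from the complex of the two partners the barrier in electronic energy at B3LYP-D3(BJ)/def2-SVP in the gas phase is 8.1 kcal/mol higher than counted from the separated molecules. The depth of the complex is no sharp number here: in a double-zeta basis close partners borrow each other's basis functions, and that lowers both the complex and the transition state by a few kcal/mol against the separated molecules.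

The path ends at the product. Its two ends show a reaction energy of -20.1 kcal/mol between the minima at the two ends of the path, in electronic energy at ωB97M-V/def2-TZVP//B3LYP-D3(BJ)/def2-SVP in the gas phase. The geometry level shows a reaction energy of -18.5 kcal/mol between the minima at the two ends of the path, in electronic energy at B3LYP-D3(BJ)/def2-SVP in the gas phase. The free molecules show a reaction energy of -30.2 kcal/mol between the separate, relaxed molecules of the two sides, in electronic energy at ωB97M-V/def2-TZVP//B3LYP-D3(BJ)/def2-SVP in the gas phase. The blind forecast of -18.0 kcal/mol for the reaction energy in electronic energy between the separate, relaxed molecules of the two sides at ωB97M-V/def2-TZVP//B3LYP-D3(BJ)/def2-SVP in the gas phase was 12.2 kcal/mol too high.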